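The two reactants are the aryl azide `Fc1ccc([N:4]=[N+:9]=[N-:1])cc1` and the unsaturated aldehyde `C/[CH:5]=[CH:2]/C=O`. In the azide, N4 carries the ring with fluorine at its para position, N9 is the central nitrogen with the formal positive charge, and N1 is the terminal nitrogen with the formal negative charge. In the aldehyde, C5 bears the methyl group and C2 bears the formyl group, and the two substituents stand trans across the double bond between these carbons. The product `C[C@@H:5]1[N:4](c2ccc(F)cc2)[N:9]=[N:1][C@H:2]1C=O` contains a ring made of N4, N9, N1, C2 and C5. Reading reactants against product, N4-C5 forms and N1-C2 forms, so the substituted nitrogen ends up next to the methyl-bearing carbon and the terminal nitrogen next to the formyl-bearing carbon. C5-C2 and N4-N9 each drop to a single bond, and the formal charges on N9 and N1 are gone in the product. At the saddle point the reacting atoms form a ring of five atoms, and the carbonyl of the formyl group is s-cis to the reacting C5-C2 double bond. One saddle point therefore links the separated pair to the ring. How high does it lie above them? Does the answer depend on the method that evaluates the energy on a fixed set of geometries? Does a surrounding continuum move it? An energy needs a convention, and here barriers are counted from the separated molecules; unless something else is named they are given in electronic energy, in the gas phase, at ωB97M-V/def2-TZVP//B3LYP-D3(BJ)/def2-SVP. Under that convention the cycloaddition has a barrier in electronic energy above the separated molecules at ωB97M-V/def2-TZVP//B3LYP-D3(BJ)/def2-SVP in the gas phase that comes to 18.5 kcal/mol. The same structures can be evaluated with other methods, and then the barrier in electronic energy above the separated molecules in the gas phase, always with the saddle point and the minima on both sides as optimised at B3LYP-D3(BJ)/def2-SVP, comes to 12.1 kcal/mol at B3LYP-D3(BJ)/def2-SVP, 21.2 kcal/mol at M06-2X/def2-TZVP, 11.9 kcal/mol at PBE0-D3(BJ)/def2-SVP, 20.6 kcal/mol at ωB97X-D/def2-TZVP and 18.5 kcal/mol at ωB97M-V/def2-TZVP. Each of these values can be set against the method that supplied the geometries. For one hybrid functional of the same basis set size, in electronic energy in the gas phase, the change from B3LYP-D3(BJ)/def2-SVP to PBE0-D3(BJ)/def2-SVP//B3LYP-D3(BJ)/def2-SVP moves the barrier, counted from the separated molecules, by 0.2 kcal/mol, which counts as about the same. With the next method, in electronic energy in the gas phase, the change from B3LYP-D3(BJ)/def2-SVP to M06-2X/def2-TZVP//B3LYP-D3(BJ)/def2-SVP raises the barrier, counted from the separated molecules, by 9.1 kcal/mol. For the range-separated functional, in electronic energy in the gas phase, the change from B3LYP-D3(BJ)/def2-SVP to ωB97X-D/def2-TZVP//B3LYP-D3(BJ)/def2-SVP raises the barrier, counted from the separated molecules, by 8.5 kcal/mol. The medium is the remaining variable. For the first continuum, going from the gas phase to a conductor-like polarizable continuum model of toluene at B3LYP-D3(BJ)/def2-SVP, in electronic energy, moves the barrier, counted from the separated molecules, by 0.7 kcal/mol, which counts as about the same. For the second continuum, going from the gas phase to a conductor-like polarizable continuum model of acetonitrile at B3LYP-D3(BJ)/def2-SVP, in electronic energy, raises the barrier, counted from the separated molecules, by 1.2 kcal/mol.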